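`C[C:10]1=[CH:8][CH:12]=[C:3](C2CC2)[CH2:4][CH2:1]1.Cl[C:7]#[CH:9]`

How far is a barrier of this step corrected, and what margin do I keep on a further step?

Let us start with the groups in the drawing: a methyl group on C10 stands next to C1, a cyclopropyl group on C3 stands next to C4, and a chlorine stands on C7 of the alkyne: `C[C:10]1=[CH:8][CH:12]=[C:3](C2CC2)[CH2:4][CH2:1]1.Cl[C:7]#[CH:9]>>C[c:10]1[cH:8][cH:12][c:3](C2CC2)[cH:4][cH:1]1.Cl[CH:7]=[CH2:9]`.

The step drawn here, read from left to right, is a transfer of two hydrogens from a cyclohexadiene to an alkyne, drawn as one step.

The cyclohexadiene is a six-membered ring with two double bonds, C10-C8 and C12-C3, joined through C8-C12. Its remaining two ring carbons, C4 and C1, are bonded to each other, and each is a methylene carbon with two hydrogens. One hydrogen of each pair takes part: H4 on C4 and H1 on C1. The alkyne has its triple bond between C9 and C7; C9 bears one hydrogen, and C7 bears the chlorine. Two bonds break, H4-C4 and C1-H1. Two bonds form, H4-C9 and H1-C7. C9-C7 drops to a double bond. C4-C1, C4-C3, C1-C10 and C8-C12 gain double-bond character, and C10-C8 and C12-C3 lose part of theirs. The ring is now a benzene ring, in which C4 and C1 each bear one hydrogen. The alkyne has become vinyl chloride: C9 bears two hydrogens, the former H4 among them, and C7 bears the former H1 beside the chlorine.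

The two barriers are taken from the separated molecules; one level serves throughout, B3LYP-D3(BJ)/def2-SVP, for geometries and harmonic frequencies too; free energies are for ideal gases at 1 atm each, 298.15 K; in this class two molecules meet at the saddle point. From electronic to Gibbs free energy a barrier adds three changes: zero-point energy, thermal enthalpy, and entropy times minus the temperature. On this step a correction of +7.9 kcal/mol links the electronic barrier, 20.8 kcal/mol, to the barrier in free energy, 28.7 kcal/mol. +11.2 kcal/mol is the entropy term by itself: where two molecules moved and turned freely, one unit does so at the saddle point, and the rest has become vibration. 46 steps of the class are counted: their median correction is +7.6 kcal/mol, and four of five run from +7.1 kcal/mol to +9.1 kcal/mol; this step's correction lies inside that range. An estimate for a further step of the class: its electronic barrier and 7.6 kcal/mol on top, give or take 1.5 kcal/mol; at least four counted steps in five bear that out. Tried on this step: 20.8 kcal/mol and 7.6 kcal/mol add up to 28.4 kcal/mol; the calculation gives 28.7 kcal/mol: 0.3 kcal/mol off, inside the margin. With the geometries unchanged, a better level, ωB97M-V/def2-TZVP, gives this step an electronic barrier of 31.9 kcal/mol.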